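On the fused ring system in `c1(cc(NC(c2cc(c(cc2)C)C#C[c:6]2cnc3ncnn3[cH:7]2)=O)ccc1CN1CCN(C)CC1)C(F)(F)F.[CH3:3]>>N1(CCN(CC1)C)Cc1c(C(F)(F)F)cc(NC(=O)c2cc(C#C[C:6]3C=Nc4n(ncn4)[C@H:7]3[CH3:3])c(cc2)C)cc1`, C6 carries the alkyne that links the ring to the aryl group. C7 carries one hydrogen and is bonded to the ring nitrogen shared by the two fused rings. The methyl radical brings C3.

Which bonds change? C7-C3 is the one new bond, and none breaks. C6-C7 drops to a single bond, and the product is drawn with its unpaired electron on C6. The step is an attack of a small carbon radical at a ring carbon of a six-membered aromatic ring.

What might the structures say about the barrier? The forecaster reasoned that the ring nitrogen beside C7 would make that carbon a relatively good acceptor site. It expected the alkynyl group on C6 to spread the developing radical into the triple bond and the aryl ring. That delocalisation should lower the barrier compared with addition to benzene or pyridine. A low barrier in an exothermic step should mean an early transition state, and the forming C7-C3 bond should be long.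

How far apart are the two carbons at the transition state? The optimised structure shows C7-C3 of length 2.30 Å at the transition state. The guess of 2.31 Å for C7-C3 ended up 0.01 Å too long. The product shows C7-C3 of length 1.53 Å at the path's end. The ring bond C6-C7 appears with C6-C7 at 1.37 Å at the reactant end, a C6-C7 distance of 1.39 Å at the saddle and a C6-C7 distance of 1.51 Å at the product end.

How high is the barrier? Gas-phase electronic energy is meant, measured from the isolated molecules. The origin of energies and structures is the neural network potential OrbMol v2. The calculation arrives at a barrier of 3.9 kcal/mol. The blind guess of 6.0 kcal/mol for the barrier turned out 2.1 kcal/mol too high. The barrier rests on one starting conformer.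

Where does the step finish? The balance of the step is a reaction energy that comes to -34.5 kcal/mol between the separated, relaxed molecules of both sides. The potential was built to copy ωB97M-V with def2-TZVPD. The energy of the separated reactants was raised by four tenths of a kcal/mol, a shift fitted to DFT on steps of this kind.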